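Start with what sits on and next to the reacting atoms in the step on the board: `COC(=O)[C@@]1(F)C[C@H:6]2[CH:9]=[CH:1][C@@H:8]1[C:2](=O)[O:4]2>>O=[C:2]=[O:4].COC(=O)[C@@]1(F)C[CH:6]=[CH:9][CH:1]=[CH:8]1`. The step drawn here, read from left to right, is a retro-Diels-Alder loss of carbon dioxide from the bicyclic adduct of a 2-pyrone and an alkene. What do you find at C8? It carries one hydrogen and is bonded to C1, to the carbonyl carbon C2, and to a ring carbon that bears a fluorine atom and the methyl ester group. And at C6? It also carries one hydrogen, and its neighbours are C9, the ring oxygen O4 and a methylene group, which links C6 to the fluorine-bearing carbon. C2 and O4 are bonded to each other and link C8 to C6, and C2 also holds a carbonyl oxygen. C9 and C1 are joined by a double bond. Which bonds are gone on the product side? C8-C2 breaks and C6-O4 breaks. What becomes of the bridge? C2, O4 and the carbonyl oxygen make up `O=[C:2]=[O:4]`, where O4-C2 rises to a double bond. And the rest? The second product, `COC(=O)[C@]1(F)[CH:8]=[CH:1][CH:9]=[CH:6]C1`, is a six-membered carbon ring with two double bonds. In that ring, C8-C1 rises to a double bond, C9-C6 rises to a double bond, and C1-C9 drops to a single bond. The energies are electronic, in the gas phase; the geometries come from B3LYP-D3(BJ)/def2-SVP and stay the same at both levels; by reaction energy is meant the difference between the separate, relaxed molecules of the two sides. This step's reaction energy reads -3.9 kcal/mol at B3LYP-D3(BJ)/def2-SVP and -11.5 kcal/mol at B3LYP-D3(BJ)/def2-TZVP: a shift of -7.6 kcal/mol. Over 384 counted steps of this class, the median shift is -6.7 kcal/mol and eight of ten fall between -7.5 kcal/mol and -6.2 kcal/mol; this step is among those counted and lies under that span. Given a further step of the class, take 6.7 kcal/mol off the value at B3LYP-D3(BJ)/def2-SVP, and the result estimates that step's reaction energy at B3LYP-D3(BJ)/def2-TZVP, with a margin of 0.8 kcal/mol, that span's farthest reach from its median; what the margin covers is the shift's spread among the counted steps, not the error of either level. Applied to this step, the rule turns -3.9 kcal/mol into -10.6 kcal/mol (less 6.7 kcal/mol); the value computed at B3LYP-D3(BJ)/def2-TZVP is -11.5 kcal/mol, 0.9 kcal/mol away, outside the margin. B3LYP-D3(BJ)/def2-TZVP puts this step's reaction energy too low: on the same geometries ωB97M-V/def2-TZVP gives -3.1 kcal/mol.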